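`C[NH:9][C:8]#N.N/[N:6]=[CH:5]/N`

The bonds to be made and broken lie among N9, C8, C5 and N6, labelled in `C[NH:9][C:8]#N.N/[N:6]=[CH:5]/N>>C[NH:9][C@@H:5](N)[N:6](N)[C:8]#N`. In this step, as in every member of its class, two carbon-nitrogen bonds form, a carbon-nitrogen bond breaks and a carbon-nitrogen double bond becomes a single bond; the members are steps that start from two molecules, all from a public data set and recomputed here. In the steps of one class the same bonds change and the same ones share an atom; the members have at most 10 non-hydrogen atoms.

One partner is methylcyanamide: N9 carries a methyl group, one hydrogen and a cyano group, whose carbon is C8. In the other partner, C5 carries an amino group and one hydrogen and is double-bonded to N6, and N6 carries a second amino group. N9-C5 forms, which ties the methyl-bearing nitrogen to the carbon of the other partner. C8-N6 forms as well, which puts the cyano carbon on the nitrogen that bears an amino group. N9-C8 breaks, which takes the cyano group off N9. C5-N6 drops to a single bond. At the saddle point the reacting atoms N9, C8, N6 and C5 form a ring of four atoms. The two partners end as one molecule, in which C5 is a stereocentre, drawn with one configuration and bearing hydrogen, the amino group, N9 and N6. N6 now bears the cyano group, its amino group and C5, and N9 bears the methyl group, one hydrogen and C5.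

Measured from the separated molecules, the two barriers share one level, B3LYP-D3(BJ)/def2-SVP in the gas phase, which also gave geometries and harmonic frequencies; in this class two molecules meet at the saddle point. Zero-point energy is what a molecule's vibrations keep at absolute zero; a barrier takes in its change from starting point to saddle point. A correction of +1.9 kcal/mol leads from this step's barrier of 41.0 kcal/mol in electronic energy to 42.9 kcal/mol with zero-point energy. Over 102 counted steps of the class: a median correction of +1.2 kcal/mol, +0.1 kcal/mol to +1.9 kcal/mol for four in five; this step's correction lies at the upper end of that range. To estimate a further step of this class, add 1.2 kcal/mol to its electronic barrier and expect to be within 1.1 kcal/mol, as for at least four in five counted steps. The rule's answer for this step is 42.2 kcal/mol, the calculated barrier 42.9 kcal/mol; they part by 0.7 kcal/mol: inside the margin.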